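The drawn structures already say a good deal about where the substituents stand. In `Cl[C:2]1=[CH:4]CC[CH:8]=[CH:7]1` the chlorine sits on C2 of a six-membered ring, and C2 is bonded to C4 and to C7. Two methylene groups link C4 to C8 along the other side of that ring. In `[CH:6]#[C:3]C(C)=O` the acetyl group sits on the alkyne carbon C3, and the other alkyne carbon, C6, carries one hydrogen. The step as drawn is `Cl[C:2]1=[CH:4]CC[CH:8]=[CH:7]1.CC(=O)[C:3]#[CH:6]>>CC(=O)[C:3]1=[CH:6][C@H:4]2CC[C@@H:8]1[CH:7]=[C:2]2Cl`.

Reading across the arrow, C4-C6 and C8-C3 are the two new bonds. The carbon next to C4 therefore bears the chlorine, and the acetyl group stands directly on an atom of a new bond. C2-C7 rises to a double bond, while C4-C2 and C7-C8 each drop to a single bond and C3-C6 drops from a triple to a double bond. In the product, C4 and C8 are linked through three two-carbon paths: the two methylene groups, C2 and C7, and C6 and C3.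

As drawn, from left to right, this step is a Diels-Alder reaction with an alkyne as the dienophile. Turning an acyl group about its bond to the alkyne carbon can give more than one saddle point, and only one of them is given here, so its barrier is not shown to be the lowest; in a check of twelve reactions of ester and ketone alkynes (b3lyp-d3bj with def2-svp, three starts each, one group turned) two or three were found, the next about as high as the lowest on ten.

The saddle point and the minima on both sides were optimised at B3LYP-D3(BJ)/def2-SVP, and at that saddle point the reacting atoms form a ring of six atoms. Every other level discussed here is a single point on those geometries. This discussion keeps to one saddle point and offers no ranking of the levels. What barrier does each level assign to it, what reaction energy belongs to each, and what is the gap to the geometry's own level?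

Unless something else is named, an energy here is an electronic energy at B3LYP-D3(BJ)/def2-SVP in the gas phase and a barrier is counted from the separated molecules. In the calculation, the saddle point lies at a barrier of 8.3 kcal/mol at B3LYP-D3(BJ)/def2-SVP in the gas phase, in electronic energy, above the separated molecules. The whole step comes to a reaction energy of -58.8 kcal/mol at B3LYP-D3(BJ)/def2-SVP in the gas phase, in electronic energy, between the separate, relaxed molecules of the two sides.

The next level keeps the basis set of the geometry and changes the functional. This single point yields a barrier of 6.6 kcal/mol at PBE0-D3(BJ)/def2-SVP//B3LYP-D3(BJ)/def2-SVP in the gas phase, in electronic energy, above the separated molecules. For the whole step it yields a reaction energy of -69.2 kcal/mol at PBE0-D3(BJ)/def2-SVP//B3LYP-D3(BJ)/def2-SVP in the gas phase, in electronic energy, between the separate, relaxed molecules of the two sides. From B3LYP-D3(BJ)/def2-SVP to PBE0-D3(BJ)/def2-SVP//B3LYP-D3(BJ)/def2-SVP the barrier, counted from the separated molecules, falls by 1.7 kcal/mol; both barriers are in electronic energy in the gas phase.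

That functional then goes with a second basis set. The saddle point now stands at a barrier of 9.2 kcal/mol at PBE0-D3(BJ)/def2-TZVP//B3LYP-D3(BJ)/def2-SVP in the gas phase, in electronic energy, above the separated molecules. Across the step the calculation finds a reaction energy of -62.8 kcal/mol at PBE0-D3(BJ)/def2-TZVP//B3LYP-D3(BJ)/def2-SVP in the gas phase, in electronic energy, between the separate, relaxed molecules of the two sides. From B3LYP-D3(BJ)/def2-SVP to PBE0-D3(BJ)/def2-TZVP//B3LYP-D3(BJ)/def2-SVP the barrier, counted from the separated molecules, moves by 0.9 kcal/mol: the two values count as about the same; both barriers are in electronic energy in the gas phase.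

Two further functionals remain, both with that second basis set. The one named M06-2X/def2-TZVP assigns a barrier of 16.3 kcal/mol at M06-2X/def2-TZVP//B3LYP-D3(BJ)/def2-SVP in the gas phase, in electronic energy, above the separated molecules. Its value for the step is a reaction energy of -54.1 kcal/mol at M06-2X/def2-TZVP//B3LYP-D3(BJ)/def2-SVP in the gas phase, in electronic energy, between the separate, relaxed molecules of the two sides. From B3LYP-D3(BJ)/def2-SVP to M06-2X/def2-TZVP//B3LYP-D3(BJ)/def2-SVP the barrier, counted from the separated molecules, rises by 8.0 kcal/mol; both barriers are in electronic energy in the gas phase.

The last single point assigns a barrier of 17.1 kcal/mol at ωB97X-D/def2-TZVP//B3LYP-D3(BJ)/def2-SVP in the gas phase, in electronic energy, above the separated molecules. Its value for the step is a reaction energy of -56.4 kcal/mol at ωB97X-D/def2-TZVP//B3LYP-D3(BJ)/def2-SVP in the gas phase, in electronic energy, between the separate, relaxed molecules of the two sides. From B3LYP-D3(BJ)/def2-SVP to ωB97X-D/def2-TZVP//B3LYP-D3(BJ)/def2-SVP the barrier, counted from the separated molecules, rises by 8.8 kcal/mol; both barriers are in electronic energy in the gas phase.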